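`C=C[C:8]#[N+:3][O-:6].CO[C:5]1=[CH:9]CCC1=O>>C=C[C:8]1=[N:3][O:6][C@@:5]2(OC)C(=O)CC[C@@H:9]12`

`C=C[C:8]#[N+:3][O-:6].O=C1CC[CH:9]=[C:5]1Br>>C=C[C:8]1=[N:3][O:6][C@:5]2(Br)C(=O)CC[C@H:9]12`

Read from left to right, both reactions drawn here are of one class: each is a 1,3-dipolar cycloaddition of a nitrile oxide to an alkene.

The two drawings differ at one place: the group on C5 is a methoxy group in the methoxy member and a bromine atom in the bromo member. The nitrile oxide is the same in both: a vinyl group stands on C8, and the chain runs C8-N3-O6, with a formal positive charge on N3 and a formal negative charge on O6. The alkene in each is a cyclopentenone, a five-membered ring holding a ketone; in its ring double bond C9-C5, C5 is bonded directly to the carbonyl carbon and C9 bears one hydrogen. In both reactions two new bonds form, C8-C9 and O6-C5, and no bond breaks. C9-C5 drops to a single bond, and the triple bond C8-N3 becomes a double bond. The changed group stands on a reacting atom: C5 gains the new bond to O6 and keeps its methoxy group or bromine atom. Each product has a new five-membered ring of C8, N3, O6, C5 and C9, fused along C9-C5 to the cyclopentanone ring, with the vinyl group on C8 and no formal charges.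

Gaps of 1.0 kcal/mol or less are left uncalled; no structure is optimised anew in the solvent model: the geometries are the gas-phase ones; the zero of both barriers is the separated molecules; all barriers here are electronic energies from one level, B3LYP-D3(BJ)/def2-SVP.

The methoxy member's barrier stands at 4.2 kcal/mol and the bromo member's at 8.3 kcal/mol in the gas phase: the two lie 4.1 kcal/mol apart, and the methoxy member has the lower barrier.

The methoxy member comes to a barrier of 7.6 kcal/mol in a conductor-like polarizable continuum model of acetonitrile, the bromo member to one of 8.8 kcal/mol: the two lie 1.2 kcal/mol apart, and the methoxy member has the lower barrier.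

With the change of medium the methoxy member's barrier moves by +3.4 kcal/mol and the bromo member's by +0.5 kcal/mol; the gap, the bromo member's barrier less the methoxy member's, goes from +4.1 kcal/mol to +1.2 kcal/mol: a move of 2.9 kcal/mol.

With 781 pairs of 884 reactions of this class counted, by size, the median move is 1.6 kcal/mol for a barrier and 0.3 kcal/mol for a gap, and eight gaps of ten move by 0.7 kcal/mol or less; where the gap is called in the gas phase, in 445 pairs, the order holds in the conductor-like model of acetonitrile in 388, turns in 1 and is too close to call in 56; this pair is among those counted.

When a further pair of the class is taken up, the gap in the gas phase carries over to the conductor-like model of acetonitrile as it is, within 0.7 kcal/mol in eight cases of ten; the barriers themselves move at least twice as far: 1.6 kcal/mol in the median against 0.3 kcal/mol; the 0.7 kcal/mol comes from the spread of the gaps' moves and says nothing of the error of the continuum model.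

For this pair the gap's move is 2.9 kcal/mol: beyond the 0.7 kcal/mol that covers eight cases of ten; the pair's order holds: the methoxy member has the lower barrier in the gas phase and in the conductor-like model of acetonitrile.

How often such an estimate holds was counted on some computed cases of the class; for further cases it may hold less often.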